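The bonds to be made and broken are read off the reaction as drawn, `C[c:10]1[n:6][n:3][cH:1][n:9][n:11]1.CC[C:7]#[C:8]C>>CC[C:7]1=[C:8](C)[C@H:1]2[N:3]=[N:6][C@:10]1(C)[N:11]=[N:9]2`. The step drawn here, read from left to right, is a Diels-Alder reaction of an azine with an alkyne. Two bonds form, C10-C7 and C1-C8, and none is lost outright. The azine `C[c:10]1[n:6][n:3][cH:1][n:9][n:11]1` is a six-membered ring of four nitrogen atoms and two carbon atoms, with the nitrogens in two adjacent pairs, N3 with N6 and N9 with N11, and the carbons C1 and C10 opposite each other. C10 carries a methyl group and C1 a hydrogen. The alkyne `C[C:8]#[C:7]CC` has its triple bond between C7 and C8; C7 bears an ethyl group and C8 a methyl group. The new bond C10-C7 joins the methyl-bearing ring carbon to the ethyl-bearing alkyne carbon, and the new bond C1-C8 joins the ring carbon that carries hydrogen to the methyl-bearing alkyne carbon. In the ring, C10-N6, C10-N11, N3-C1 and N9-C1 each drop to a single bond, while N6-N3 and N11-N9 each rise to a double bond. C7-C8 drops from a triple to a double bond. The product `CC[C:7]1=[C:8](C)[C@H:1]2[N:3]=[N:6][C@:10]1(C)[N:11]=[N:9]2` is one bicyclic molecule with C1 and C10 as its bridgeheads, linked by three bridges of two atoms each: N3 and N6, N9 and N11, C7 and C8. Throughout this class two molecules become one; both reaction energies are differences between the separate, relaxed molecules of the two sides, product side less reactant side; a single level serves throughout, B3LYP-D3(BJ)/def2-SVP in the gas phase, for geometries and harmonic frequencies too; free energies are for ideal gases at 298.15 K, each species at 1 atm; the entropy term of a correction is minus that temperature times the change of entropy, so a loss of entropy gives it a plus sign. This step's reaction energy: -37.1 kcal/mol in electronic energy, -17.6 kcal/mol in free energy; the correction is +19.5 kcal/mol. Two molecules end as one, so free motion has turned into vibration: the entropy term alone comes to +17.4 kcal/mol; beside the entropy term stands +2.1 kcal/mol of zero-point energy and thermal enthalpy. Whatever the class, over 30,148 computed steps in which two molecules become one, the largest with 28 non-hydrogen atoms, the median correction is +18.1 kcal/mol, four in five from +16.0 kcal/mol to +19.8 kcal/mol; for a similar step of a class not counted here the rule by the count of molecules says: add 18.1 kcal/mol to its electronic reaction energy; margin 2.1 kcal/mol. The margin is too narrow for some kinds of joining, though, whose correction is only about 15 kcal/mol. +17.7 kcal/mol is the median correction of 182 counted steps of this one class; four in five of them lie from +15.7 kcal/mol to +19.3 kcal/mol; this step lies over that range. The class's own rule puts the reaction energy in free energy of a further step of the class at its electronic reaction energy plus 17.7 kcal/mol, margin 2.0 kcal/mol (how far that range reaches from its median: at least four in five of the counted steps stay within that margin); such a margin covers the correction alone and says nothing of how accurate either reaction energy is. Worked on this step, the rule by the count of molecules gives -19.0 kcal/mol; the calculation has -17.6 kcal/mol; the two lie 1.4 kcal/mol apart, inside the count's margin of 2.1 kcal/mol. The class's rule, worked likewise: -37.1 kcal/mol plus 17.7 kcal/mol gives -19.4 kcal/mol, and that lies 1.8 kcal/mol from the computed -17.6 kcal/mol, inside the class's margin of 2.0 kcal/mol; on this step the rule by the count of molecules is the closer of the two; a step beyond the end of the class's range that lies nearer the median can still lie inside the class's margin, which is that range's longer side.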